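Which bonds have to be made and broken in `C#[C:8][CH:7](C)[O:1][C:6](=O)NC>>C[CH:7]=[O:1].C#[C:8][C:6](=O)NC`?

The bonds that change in this step: a carbon-carbon bond forms, a carbon-carbon bond breaks, a carbon-oxygen bond breaks and a carbon-oxygen single bond becomes a double bond; the members of its class, steps that start from one molecule, drawn from two public data sets and recomputed here, share this pattern. The sorting looks at the changing bonds and at which of them share an atom, at nothing beyond in the molecule; the members hold up to 10 non-hydrogen atoms.

Read them off the labels: C6-C8 forms, C7-C8 breaks, C6-O1 breaks, and C7-O1 rises to a double bond. The reactant is a single molecule, a carbamate. O1 is its single-bonded oxygen, joined to the carbonyl carbon C6 on one side and to C7 on the other. C6 also bears the carbonyl oxygen and a nitrogen, and that nitrogen carries one hydrogen and a methyl group. C7 is a secondary carbon: besides O1 and C8, it bears one hydrogen and a methyl group. C8 is the inner carbon of a terminal alkyne, triply bonded to a carbon with one hydrogen. At the saddle point C6, C8, C7 and O1 form a ring of four atoms. Two molecules are the products. One is acetaldehyde, in which C7 is the carbonyl carbon and O1 its oxygen. The other is the methylamide of propiolic acid, in which the alkyne carbon C8 now bears the amide carbon C6.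

The two barriers told here count from the minimum at the reactant end of the path; in this class one molecule passes through the saddle point; all at B3LYP-D3(BJ)/def2-SVP in the gas phase, the geometries and harmonic frequencies too. Vibrations keep half a quantum each even at absolute zero: the zero-point energy; its change on the way to the saddle point goes into the barrier. This step's barrier is 85.5 kcal/mol in electronic energy and 82.1 kcal/mol with zero-point energy: a correction of -3.4 kcal/mol. Among 101 steps of this class the correction runs from -4.4 kcal/mol to -2.2 kcal/mol in four cases of five, with -3.2 kcal/mol as its median; the step told here lies inside that range. A margin of 1.2 kcal/mol around the electronic barrier less 3.2 kcal/mol took in at least four in five of these steps: keep it for a further step. Tried on this step: 85.5 kcal/mol with 3.2 kcal/mol taken off comes to 82.3 kcal/mol; the calculation gives 82.1 kcal/mol: 0.2 kcal/mol off, inside the margin.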